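How can one and the same saddle point carry several different barriers?

Let us work through one case, and start with the bonds of this drawn step: `C[C:6](=[CH2:9])[C:8](C=O)=[N+:4]=[N-:2]>>C[C:6]1=[C:8](C=O)[N:4]=[N:2][CH2:9]1`. The terminal nitrogen N2 and the methylene end C9 have to join, so C9-N2 forms, and no bond is drawn as breaking. In the same step, C9-C6 and C8-N4 drop to single bonds and C6-C8 rises to a double bond. C6 keeps its methyl group and C8 its aldehyde group. The plus charge on N4 and the minus charge on N2 of the reactant are absent from the drawn product. That product, `CC1=C(C=O)N=NC1`, holds a five-membered ring. The step drawn here, read from left to right, is a 1,5-electrocyclisation of a vinyldiazo compound to a 3H-pyrazole.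

Now to your question. Before a number can mean anything, two things are open. From which point is the climb counted? And how far does the number move when the same structures go to other levels of theory?

For the count, a convention comes in: the level is ωB97M-V/def2-TZVP//B3LYP-D3(BJ)/def2-SVP in the gas phase, the energies are given in electronic energy and a barrier is counted from the reactant at its lowest located minimum, unless something else is named. On that convention, the step has a barrier of 26.9 kcal/mol above the reactant at its lowest located minimum, in electronic energy at ωB97M-V/def2-TZVP//B3LYP-D3(BJ)/def2-SVP in the gas phase. The path also has a minimum at its reactant end, and that minimum is a starting point of its own. Counted from there, the same saddle point has a barrier of 26.6 kcal/mol above the minimum at the reactant end of the path, in electronic energy at ωB97M-V/def2-TZVP//B3LYP-D3(BJ)/def2-SVP in the gas phase.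

Now keep the structures and change the level. One set of structures, the saddle point and the minima on both sides as optimised at B3LYP-D3(BJ)/def2-SVP, gives a barrier in electronic energy above the reactant at its lowest located minimum in the gas phase of 26.2 kcal/mol at B3LYP-D3(BJ)/def2-SVP, 29.2 kcal/mol at M06-2X/6-311+G(d,p), 26.1 kcal/mol at PBE0-D3(BJ)/def2-SVP, 27.7 kcal/mol at ωB97X-D/def2-SVP and 26.9 kcal/mol at ωB97M-V/def2-TZVP. Each of these can be set against the level that gave the geometries. Three of the shifts that come out of that comparison are given here. Taking them one by one, with B3LYP-D3(BJ)/def2-SVP as the reference, M06-2X/6-311+G(d,p)//B3LYP-D3(BJ)/def2-SVP gives a barrier, counted from the reactant at its lowest located minimum, that is 3.0 kcal/mol higher, in electronic energy in the gas phase. Next, with B3LYP-D3(BJ)/def2-SVP as the reference, ωB97X-D/def2-SVP//B3LYP-D3(BJ)/def2-SVP gives a barrier, counted from the reactant at its lowest located minimum, that is 1.5 kcal/mol higher, in electronic energy in the gas phase. Finally, with B3LYP-D3(BJ)/def2-SVP as the reference, PBE0-D3(BJ)/def2-SVP//B3LYP-D3(BJ)/def2-SVP moves the barrier, counted from the reactant at its lowest located minimum, by no more than 0.1 kcal/mol, in electronic energy in the gas phase: the two values count as about the same.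

Where does the step lead once the ring is closed? The step has a -4.0 kcal/mol reaction energy between the minima at the two ends of the path, in electronic energy at B3LYP-D3(BJ)/def2-SVP in the gas phase. The path shows a -10.1 kcal/mol reaction energy between the minima at the two ends of the path, in electronic energy at ωB97M-V/def2-TZVP//B3LYP-D3(BJ)/def2-SVP in the gas phase.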